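Start with what sits around the reacting atoms in `CC(C)C[N+:7]([BH-:8](C)C)=[CH2:4]>>CC(C)C[N:7]([B:8](C)C)[CH3:4]`. On the left, N7 carries an isobutyl group and a positive formal charge, and it is doubly bonded to C4, a methylene end. Next to it stands B8, with a negative formal charge, two methyl groups and H8. On the right, the former H8 sits on C4, which has become a methyl group on N7, and neither formal charge remains. The isobutyl group and the two methyl groups on B8 stand on the same atoms on both sides. So H8-C4 forms, B8-H8 breaks, and C4-N7 drops to a single bond.

The step drawn here, read from left to right, is a hydride shift from boron to carbon in the Lewis adduct of a borane and an imine. The step starts from the Lewis adduct of the borane and the imine, and the B-N bond stays; the saddle point and the path are computed here for that adduct alone, in the gas phase.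

The saddle point and the minima on both sides were optimised at B3LYP-D3(BJ)/def2-SVP, and every other level used here is a single point on those geometries. How high is the barrier for carrying H8 from B8 to C4? How much does that figure depend on the level? And what does each level make of the energy of the whole step?

Energies are given in electronic energy at B3LYP-D3(BJ)/def2-SVP in the gas phase and a barrier is counted from the reactant at its lowest located minimum, unless something else is named. For H8 to pass from B8 to C4, the calculation gives a 28.0 kcal/mol barrier in electronic energy above the reactant at its lowest located minimum at B3LYP-D3(BJ)/def2-SVP in the gas phase. On the same geometries, a change of basis set leads to a 28.3 kcal/mol barrier in electronic energy above the reactant at its lowest located minimum at B3LYP-D3(BJ)/6-31G(d)//B3LYP-D3(BJ)/def2-SVP in the gas phase. A second change of basis set brings a 28.5 kcal/mol barrier in electronic energy above the reactant at its lowest located minimum at B3LYP-D3(BJ)/def2-TZVP//B3LYP-D3(BJ)/def2-SVP in the gas phase. Now return to the first basis set and change the functional: this saddle point then has a 26.3 kcal/mol barrier in electronic energy above the reactant at its lowest located minimum at PBE0-D3(BJ)/def2-SVP//B3LYP-D3(BJ)/def2-SVP in the gas phase. A third functional on that basis set gives a 27.8 kcal/mol barrier in electronic energy above the reactant at its lowest located minimum at ωB97X-D/def2-SVP//B3LYP-D3(BJ)/def2-SVP in the gas phase. The same functional with one more basis set gives a 28.1 kcal/mol barrier in electronic energy above the reactant at its lowest located minimum at ωB97X-D/6-311+G(d,p)//B3LYP-D3(BJ)/def2-SVP in the gas phase.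

Now the whole step, from the adduct on the left to the product on the right, where C4 carries the former H8. The level of the geometry itself gives a -35.1 kcal/mol reaction energy in electronic energy between the reactant and the product, each at its lowest located minimum at B3LYP-D3(BJ)/def2-SVP in the gas phase. The single points follow in the same order, and the first of them gives a -34.2 kcal/mol reaction energy in electronic energy between the reactant and the product, each at its lowest located minimum at B3LYP-D3(BJ)/6-31G(d)//B3LYP-D3(BJ)/def2-SVP in the gas phase. The next one comes to a -33.6 kcal/mol reaction energy in electronic energy between the reactant and the product, each at its lowest located minimum at B3LYP-D3(BJ)/def2-TZVP//B3LYP-D3(BJ)/def2-SVP in the gas phase. With the second functional the step has a -36.7 kcal/mol reaction energy in electronic energy between the reactant and the product, each at its lowest located minimum at PBE0-D3(BJ)/def2-SVP//B3LYP-D3(BJ)/def2-SVP in the gas phase. The third functional brings a -37.9 kcal/mol reaction energy in electronic energy between the reactant and the product, each at its lowest located minimum at ωB97X-D/def2-SVP//B3LYP-D3(BJ)/def2-SVP in the gas phase. Its second basis set gives a -36.5 kcal/mol reaction energy in electronic energy between the reactant and the product, each at its lowest located minimum at ωB97X-D/6-311+G(d,p)//B3LYP-D3(BJ)/def2-SVP in the gas phase.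

What does each change of level do to the barrier for this hydrogen transfer? Take the basis sets first. In electronic energy in the gas phase, the change from B3LYP-D3(BJ)/def2-SVP to B3LYP-D3(BJ)/6-31G(d)//B3LYP-D3(BJ)/def2-SVP moves the barrier, counted from the reactant at its lowest located minimum, by 0.3 kcal/mol: the two values count as about the same. In electronic energy in the gas phase, the change from B3LYP-D3(BJ)/def2-SVP to B3LYP-D3(BJ)/def2-TZVP//B3LYP-D3(BJ)/def2-SVP moves the barrier, counted from the reactant at its lowest located minimum, by 0.5 kcal/mol: the two values count as about the same. Then come the other two functionals. In electronic energy in the gas phase, the change from B3LYP-D3(BJ)/def2-SVP to PBE0-D3(BJ)/def2-SVP//B3LYP-D3(BJ)/def2-SVP lowers the barrier, counted from the reactant at its lowest located minimum, by 1.7 kcal/mol. In electronic energy in the gas phase, the change from B3LYP-D3(BJ)/def2-SVP to ωB97X-D/def2-SVP//B3LYP-D3(BJ)/def2-SVP moves the barrier, counted from the reactant at its lowest located minimum, by 0.2 kcal/mol: the two values count as about the same. The last single point remains. In electronic energy in the gas phase, the change from B3LYP-D3(BJ)/def2-SVP to ωB97X-D/6-311+G(d,p)//B3LYP-D3(BJ)/def2-SVP moves the barrier, counted from the reactant at its lowest located minimum, by 0.1 kcal/mol: the two values count as about the same.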